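`C[C@H:4]1[CH2:3][C:6](c2ccc(C(F)(F)F)cc2)=[N:8]1`

Look at the reactant as drawn and start with what sits where. It holds a four-membered ring with one nitrogen and three carbons. What sits on C4? A methyl group and one hydrogen, and C4 is bonded to C3 and to N8. What about C3? It is a plain methylene carbon, bonded to C4 and to C6. And C6? It carries a phenyl ring with a trifluoromethyl group at its para position, and it is double-bonded to N8. N8 has only C6 and C4 as neighbours.

Here is the step as drawn: `C[C@H:4]1[CH2:3][C:6](c2ccc(C(F)(F)F)cc2)=[N:8]1>>C/[CH:4]=[N:8]/[C:6](c1ccc(C(F)(F)F)cc1)=[CH2:3]`

As drawn, from left to right, this step is a four-electron ring opening of a 1-azetine.

Now compare the two sides, atom by atom. Which bond breaks? C3-C4, so the ring opens into a chain. In the same step, C3-C6 rises to a double bond, N8-C4 rises to a double bond, and C6-N8 drops to a single bond. Where do the groups end up? The phenyl ring stays on C6, and the methyl group stays on C4. C3 becomes a methylene end on C6, and N8 now links C6 and C4 in the chain.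

So what is open? What does the energy do on the way from ring to chain, and how do the two ends compare?

To follow the path, note that unless something else is named, an energy here is an electronic energy at B3LYP-D3(BJ)/def2-SVP in the gas phase, and a barrier is counted from the minimum at the reactant end of the path. Note too that by bond order is meant the Wiberg bond order in the IAO basis.

Keep your eye on C3-C4. 5% into the stretch of the path in which the bonds change, the electronic energy at B3LYP-D3(BJ)/def2-SVP in the gas phase stands at 16.2 kcal/mol above the minimum at the reactant end of the path; C3-C4 is 1.78 Å long (bond order 0.91).

How high is the barrier to breaking C3-C4? The calculation gives a barrier of 32.0 kcal/mol in electronic energy above the minimum at the reactant end of the path at B3LYP-D3(BJ)/def2-SVP in the gas phase. Beside it stands a barrier of 34.8 kcal/mol in electronic energy above the minimum at the reactant end of the path at ωB97M-V/def2-TZVP//B3LYP-D3(BJ)/def2-SVP in the gas phase.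

Where does the transition state lie on the way to the break of C3-C4? The transition state lies at 38% of the stretch of the path in which the bonds change. Judged by how far the bond changes have come, the transition state is central. The path has a single stage.

Where does C3-C4 reach the middle of its change? C3-C4 reaches half of its change at 40% of the stretch of the path in which the bonds change.

Now look at C3-C4 once more. 96% into the stretch of the path in which the bonds change, the electronic energy at B3LYP-D3(BJ)/def2-SVP in the gas phase stands at 11.9 kcal/mol above the minimum at the reactant end of the path; C3-C4 is 2.59 Å long (bond order 0.11).

The point at 96% of that stretch is not the path's end: its energy stands 16.9 kcal/mol above the minimum at the product end of the path. The step has a reaction energy in electronic energy between the minima at the two ends of the path at B3LYP-D3(BJ)/def2-SVP in the gas phase that comes to -5.0 kcal/mol.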